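In the step as drawn, `c1ccc(OCCCN2C(=O)c3ccccc3C2=O)cc1[CH:3]=[O:7].[C:9]1SC(=C(C)N1C)C.CO>>C[n+]1c(c(s[c:9]1[C@H:3]([O-:7])c1cc(OCCCN2C(c3c(C2=O)cccc3)=O)ccc1)C)C.CO`, C3 is the aldehyde carbon: it carries O7 by a double bond, one hydrogen and a benzene ring. That ring bears, meta to C3, an ether oxygen, and from this oxygen a chain of three carbons runs to the nitrogen of a phthalimide group. C9 is the carbene carbon of the trimethylthiazolylidene, and its two neighbours are sulfur and a nitrogen with a methyl group. The ring of the trimethylthiazolylidene has five members, and its other two carbons each bear a methyl group. The methanol stands on both sides of the arrow.

Which bonds have to change? C3-C9 forms. O7-C3 drops to a single bond. In the product C3 bears O7, one hydrogen, the benzene ring and C9, while O7 carries a formal negative charge and the ring nitrogen a formal positive one. No bond of the methanol is drawn as changing.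

What happens here is an addition of an N-heterocyclic carbene to an aldehyde, with methanol beside the oxygen.

How far apart are C3 and C9 at the transition state, and how far has each of the two bonds changed there? The computed structure has a C3-C9 length of 2.07 Å in the transition structure, beside C3-C9 of length 1.53 Å at the product end. The bond orders are of Wiberg's kind, taken from GFN2-xTB. The computation finds C3-C9 with a bond order of 0.35 at the saddle point and O7-C3 with a bond order of 1.58.

What is the barrier, and where does the step end? For the energies, gas-phase free energy (low modes after Grimme, at 298 K and 1 atm) is meant, counted from the minimum at the start of the path; at the start of the path the molecules lie together as a single complex. A neural network potential named OrbMol v2 provided both energies and geometries. The potential approximates ωB97M-V/def2-TZVPD. The electronic energies were corrected by a small network trained on related steps at the potential's target DFT level. For this step the computation shows a barrier of 10.4 kcal/mol. The two sides of the step come out with an energy of reaction of 0.5 kcal/mol, between the two end minima, with the products still together as one complex. One conformer and arrangement of the partners was followed, and a lower one may exist. The drawing leaves out a hydrogen bond from a hydroxyl hydrogen of the methanol to O7, present at all three points. The correction enters the electronic energy only, and the thermal terms are the potential's own.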